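How high is the barrier of the step `CC/[CH:7]=[N+:8](/C)[O-:5].C[C:9](C)=[CH:4]C(F)(F)F>>CC[C@H:7]1[N:8](C)[O:5][C:9](C)(C)[C@@H:4]1C(F)(F)F`, and how far does that number differ from level to level, with every structure kept as optimised at B3LYP-D3(BJ)/def2-SVP?

Two bonds have to be made, C7-C4 and O5-C9, and none has to be broken outright. C7-N8 drops to a single bond, and C4-C9 drops to a single bond. In the first molecule C7 carries the ethyl group and is double bonded to N8, which bears a methyl group and O5. N8 has a formal positive charge and O5 a formal negative one. In the second molecule C9 carries two methyl groups and is double bonded to C4, which bears the trifluoromethyl group. The product as drawn is a five-membered ring of C7, N8, O5, C9 and C4, and no formal charge remains in it.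

The step drawn here, read from left to right, is a 1,3-dipolar cycloaddition of a nitrone to an alkene.

The saddle point of this step has the endo shape. It and the minima on both sides were optimised at one level, and every other level here is a single point on those structures. Two questions are open. What does each change of level do to the barrier? And what height does each level give?

The setting, unless another is named: electronic energy, B3LYP-D3(BJ)/def2-SVP, the gas phase, with a barrier measured from the separated molecules.

The nearest change takes the dispersion term away and keeps everything else. At B3LYP-D3(BJ)/def2-SVP, in electronic energy, the D3(BJ) dispersion term lowers the barrier, counted from the separated molecules, by 10.7 kcal/mol. The next change replaces the basis set and keeps the dispersion term. Going from B3LYP-D3(BJ)/def2-SVP to B3LYP-D3(BJ)/6-31G(d)//B3LYP-D3(BJ)/def2-SVP, in electronic energy in the gas phase, moves the barrier, counted from the separated molecules, by 0.2 kcal/mol: the two values count as about the same. The last change replaces both the method and the basis set. Going from B3LYP-D3(BJ)/def2-SVP to M06-2X/def2-TZVP//B3LYP-D3(BJ)/def2-SVP, in electronic energy in the gas phase, raises the barrier, counted from the separated molecules, by 7.7 kcal/mol.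

Now the heights themselves, in the same order. The optimised saddle point starts the series with a barrier that comes to 4.8 kcal/mol above the separated molecules, in electronic energy at B3LYP-D3(BJ)/def2-SVP in the gas phase. Next in the series stands a barrier that comes to 15.5 kcal/mol above the separated molecules, in electronic energy at B3LYP/def2-SVP//B3LYP-D3(BJ)/def2-SVP in the gas phase. The basis-set change brings a barrier that comes to 5.0 kcal/mol above the separated molecules, in electronic energy at B3LYP-D3(BJ)/6-31G(d)//B3LYP-D3(BJ)/def2-SVP in the gas phase. The series closes with a barrier that comes to 12.5 kcal/mol above the separated molecules, in electronic energy at M06-2X/def2-TZVP//B3LYP-D3(BJ)/def2-SVP in the gas phase.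

What remains is the other end of the path, the ring as a relaxed molecule. What does each level give for the whole step? The geometry's own level gives a reaction energy that comes to -31.1 kcal/mol between the separate, relaxed molecules of the two sides, in electronic energy at B3LYP-D3(BJ)/def2-SVP in the gas phase. The single point with the dispersion term taken away gives a reaction energy that comes to -21.3 kcal/mol between the separate, relaxed molecules of the two sides, in electronic energy at B3LYP/def2-SVP//B3LYP-D3(BJ)/def2-SVP in the gas phase. With the basis set replaced, the calculation has a reaction energy that comes to -32.1 kcal/mol between the separate, relaxed molecules of the two sides, in electronic energy at B3LYP-D3(BJ)/6-31G(d)//B3LYP-D3(BJ)/def2-SVP in the gas phase. The final single point gives a reaction energy that comes to -31.3 kcal/mol between the separate, relaxed molecules of the two sides, in electronic energy at M06-2X/def2-TZVP//B3LYP-D3(BJ)/def2-SVP in the gas phase.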